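Student: How high is the barrier of this step, and how near did a forecast made from the structures alone come to the calculated transition state?

Tutor: Start with what the forecaster had in hand: the structures, the bonds that change, the level and the medium, and no number of the calculation. Here is the step as drawn: `C=C[N:8]=[N+:6]=[N-:7].CC(C)(C)O[C:9](C)=[CH2:5]>>C=C[N:8]1[N:6]=[N:7][C@:9](C)(OC(C)(C)C)[CH2:5]1`. As drawn, from left to right, this step is a 1,3-dipolar cycloaddition of an azide to an alkene. Of the two molecules, partner A is `C=C[N:8]=[N+:6]=[N-:7]`, which bears N6, N7 and N8, and partner B is `[CH2:5]=[C:9](C)OC(C)(C)C`, which bears C5 and C9. N8-C5 and N7-C9 form and close a five-membered ring, and C5-C9 and N8-N6 each drop to a single bond.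

The forecaster reasoned that the tert-butoxy group would polarize the double bond of partner B. It thought that C5 would be the electron-rich end and C9 the electron-poor end. In the forecaster's view N7 would be the electrophilic end of the azide and N8 the nucleophilic end. The forecaster judged the pairing of N7 with C9 and N8 with C5 to be mismatched. It reasoned that the main stabilizing orbital interaction would be weak here and the barrier correspondingly raised. The forecaster expected N7-C9 to be the longer forming bond, since the contact at the substituted carbon C9 would be the mismatched one. N8-C5, reaching the open methylene carbon, should be the shorter. The forecaster judged that both bonds would still be long and the azide only partly bent. It concluded that the transition state would be central.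

Turn now to the calculation. Along the path the bonds change in one stage. The optimised structure has N8-C5 measuring 2.11 Å at the transition state. The forecast of 2.15 Å for N8-C5 proved 0.04 Å too long, which counts as a hit. The remaining forming bond has N7-C9 measuring 2.17 Å, and the forecast of 2.35 Å for N7-C9 proved 0.18 Å too long. For scale, the path ends with N8-C5 measuring 1.45 Å at the product end of the path and N7-C9 measuring 1.50 Å.

How far have the bonds come? For this question, the bond orders are of Wiberg's kind, in the IAO basis and the charges are IAO charges, at B3LYP-D3(BJ)/def2-SVP. The forming bonds carry a bond order of 0.36 for N8-C5 at the transition state and a bond order of 0.33 for N7-C9. Among the bonds already present, the saddle point has a bond order of 1.34 for N8-N6, a bond order of 1.42 for C5-C9 and a bond order of 2.08 for N6-N7. N8-C5 stands at 37% of its change in bond order, and N7-C9 stands at 36% of its change in bond order. On average the two forming bonds stand at 36% of their change in bond order. The blind forecast that the transition state would be central does not hold: this is an early transition state.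

The energies come next. The level is ωB97M-V/def2-TZVP//B3LYP-D3(BJ)/def2-SVP in the gas phase, the energies are given in electronic energy and a barrier is counted from the separated molecules, unless something else is named. Seen from end to end, the step has a reaction energy of -31.3 kcal/mol at ωB97M-V/def2-TZVP//B3LYP-D3(BJ)/def2-SVP in the gas phase, in electronic energy, between the separate, relaxed molecules of the two sides. The bill for the climb opens with 26.4 kcal/mol of electronic energy to distort partner A into its transition-state shape at B3LYP-D3(BJ)/def2-SVP in the gas phase. For the other molecule the figure is 9.6 kcal/mol of electronic energy to distort partner B into its transition-state shape at B3LYP-D3(BJ)/def2-SVP in the gas phase. Against these two costs stands an electronic interaction energy of -17.5 kcal/mol between the two distorted partners at the transition state at B3LYP-D3(BJ)/def2-SVP in the gas phase. The 26.4 kcal/mol of electronic energy to distort partner A, the 9.6 kcal/mol of electronic energy to distort partner B and the electronic interaction energy of -17.5 kcal/mol between them add up to the barrier of 18.5 kcal/mol in electronic energy above the separated molecules at B3LYP-D3(BJ)/def2-SVP in the gas phase. The climb to the transition state comes out as a 25.8 kcal/mol barrier at ωB97M-V/def2-TZVP//B3LYP-D3(BJ)/def2-SVP in the gas phase, in electronic energy, above the separated molecules. The blind forecast of 23.0 kcal/mol for the barrier in electronic energy above the separated molecules at ωB97M-V/def2-TZVP//B3LYP-D3(BJ)/def2-SVP in the gas phase proved 2.8 kcal/mol too low.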